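In `C[C:7]1=[CH:11][C@@H:4]2[C:2](=O)[O:3][C@H:6]1[C:1](Br)=[C:5]2C>>C[c:7]1[cH:11][cH:4][c:5](C)[c:1](Br)[cH:6]1.O=[C:2]=[O:3]`, the ester group is attached at C4 and C6, each of which carries one hydrogen. C4 is joined to the carbonyl carbon C2, to C11, which carries a hydrogen, and to C5, which carries a methyl group. C6 is joined to the ester oxygen O3, to C7, which carries the second methyl group, and to C1, which carries the bromine. Three links connect C4 and C6 in the reactant: the first runs through C2 and O3, the second through C11 and C7, which share a double bond, and the third through C5 and C1, which share a double bond as well. In the one step drawn, C4-C2 and C6-O3 break, and O3-C2 rises to a double bond. C2, with its carbonyl oxygen and O3, leaves as carbon dioxide. New in the other product is a benzene ring made up of C4, C11, C7, C6, C1 and C5, in which C4 and C6 each bear a hydrogen and no further group.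

47 reactions that we have computed ourselves make up a card (the numbers of one class's reactions, counted together) of this reaction's class: each is, as drawn, a retro-Diels-Alder loss of carbon dioxide from the bicyclic adduct of a 2-pyrone and an alkyne; they all start from the adduct of 2-pyrone, or a 2-pyrone with one group at position 3, 4, 5 or 6, and a disubstituted alkyne; in all they have 11 to 15 non-hydrogen atoms. A barrier counts from the minimum at the reactant end of the path; all energies are electronic, at ωB97M-V/def2-TZVP//B3LYP-D3(BJ)/def2-SVP in the gas phase. The card's barriers have a median of 19.2 kcal/mol; eight of ten lie between 16.9 kcal/mol and 21.3 kcal/mol. With each member left out in turn, the median of the others misses its barrier by 1.9 kcal/mol on the mean and comes within two kcal/mol for 68% of them. For this reaction the estimate, the median of the other members, is 19.2 kcal/mol. Calculated, this reaction's barrier is 20.8 kcal/mol. Of the card's barriers eight in ten fill a range, and this one lies inside it. At 1.6 kcal/mol too low, the estimate's miss is about as large as the card's mean error of 1.9 kcal/mol. At the saddle point, for C4-C2 eight of ten of the card's reactions have 1.67 Å to 1.81 Å, the card estimates 1.73 Å, and the calculation gives 1.74 Å; for C6-O3 eight of ten of the card's reactions have 1.88 Å to 1.96 Å, the card estimates 1.93 Å, and the calculation gives 1.95 Å.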